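What do people mean by "the barrier" of a step like this one, when I keep seeing different numbers for it?

Good question, and we begin with the molecules. Here is the step as drawn: `CO[c:8]1o[cH:3][cH:5][cH:9]1.C1COC(C[CH:1]=[O:6])O1>>CO[C@:8]12O[C@H:3]([CH:5]=[CH:9]1)[O:6][C@@H:1]2CC1OCCO1`. In the five-membered ring of `CO[c:8]1[cH:9][cH:5][cH:3]o1`, C8 carries a methoxy group and is bonded to the ring oxygen and to C9. C3, on the other side of that oxygen, carries a hydrogen and is bonded to C5. In `[O:6]=[CH:1]CC1OCCO1`, C1 is the aldehyde carbon, double-bonded to O6. It holds a hydrogen and a methylene group, and that methylene leads to a five-membered ring with two oxygens. Comparing the two sides of the arrow, two bonds form: C8-C1 and C3-O6. C9-C5 rises to a double bond. C1-O6 drops to a single bond, and C8-C9 and C5-C3 each drop to a single bond as well.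

The step drawn here, read from left to right, is a hetero-Diels-Alder reaction of a diene with a heterodienophile.

At the transition state the reacting atoms form a ring of six atoms, and its shape is endo. How high does that saddle point stand above the separated molecules? How far does the height move with the kind of energy we count in? And where does the step end?

Energies are given in electronic energy at ωB97M-V/def2-TZVP//B3LYP-D3(BJ)/def2-SVP in the gas phase and a barrier is counted from the separated molecules, unless something else is named. On that footing the calculation gives a barrier of 24.3 kcal/mol in electronic energy above the separated molecules at ωB97M-V/def2-TZVP//B3LYP-D3(BJ)/def2-SVP in the gas phase. Keep in mind that the saddle point stays the same structure from here on, and each new number counts its energy in another way.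

The next kind of energy brings in the zero-point vibrations, and the calculation then has a barrier of 25.9 kcal/mol in electronic energy with zero-point energy above the separated molecules at ωB97M-V/def2-TZVP//B3LYP-D3(BJ)/def2-SVP in the gas phase. The barrier, counted from the separated molecules, rises by 1.6 kcal/mol when electronic energy with zero-point energy takes the place of electronic energy at B3LYP-D3(BJ)/def2-SVP in the gas phase.

The enthalpy of activation is the heat content of the transition state minus that of the separated reactants, with zero-point and thermal motion included. Here the saddle point carries a barrier of 25.1 kcal/mol in enthalpy above the separated molecules at ωB97M-V/def2-TZVP//B3LYP-D3(BJ)/def2-SVP in the gas phase. The barrier, counted from the separated molecules, moves by 0.8 kcal/mol when enthalpy takes the place of electronic energy at B3LYP-D3(BJ)/def2-SVP in the gas phase: the two values count as about the same.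

Free energy is the next kind, and the harmonic treatment of the vibrations yields a barrier of 39.5 kcal/mol in free energy (harmonic, 1 atm) above the separated molecules at ωB97M-V/def2-TZVP//B3LYP-D3(BJ)/def2-SVP in the gas phase. The barrier, counted from the separated molecules, rises by 15.2 kcal/mol when free energy (harmonic, 1 atm) takes the place of electronic energy at B3LYP-D3(BJ)/def2-SVP in the gas phase.

The low modes are the next thing to handle, and a different treatment of them yields a barrier of 40.2 kcal/mol in free energy (low modes after Grimme, 1 atm) above the separated molecules at ωB97M-V/def2-TZVP//B3LYP-D3(BJ)/def2-SVP in the gas phase. The barrier, counted from the separated molecules, rises by 15.9 kcal/mol when free energy (low modes after Grimme, 1 atm) takes the place of electronic energy at B3LYP-D3(BJ)/def2-SVP in the gas phase.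

The last choice is the standard state. With the harmonic treatment, that choice brings a barrier of 37.6 kcal/mol in free energy (harmonic, 1 M) above the separated molecules at ωB97M-V/def2-TZVP//B3LYP-D3(BJ)/def2-SVP in the gas phase. With the other treatment of the low modes, it brings a barrier of 38.3 kcal/mol in free energy (low modes after Grimme, 1 M) above the separated molecules at ωB97M-V/def2-TZVP//B3LYP-D3(BJ)/def2-SVP in the gas phase. The barrier, counted from the separated molecules, rises by 14.0 kcal/mol when free energy (low modes after Grimme, 1 M) takes the place of electronic energy at B3LYP-D3(BJ)/def2-SVP in the gas phase.

And where does the step lead? The step has a reaction energy of 2.1 kcal/mol in electronic energy between the minima at the two ends of the path at ωB97M-V/def2-TZVP//B3LYP-D3(BJ)/def2-SVP in the gas phase. The path shows a reaction energy of 9.3 kcal/mol in electronic energy between the minima at the two ends of the path at B3LYP-D3(BJ)/def2-SVP in the gas phase.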